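How high is the barrier for this ring closure, and how far have the new bonds come at the transition state?

Let us start with what the forecaster could see: the two structures, the bonds that change, the level and the medium. It could see no number of the calculation. Partner A is `C/[CH:2]=[S+:5]/[O-:7]`, which bears C2, S5 and O7, and partner B is `[CH2:9]=[CH:4]OC`, which bears C4 and C9. In partner A, C2 carries a methyl group and is doubly bonded to S5. S5 bears a formal positive charge and carries O7, which bears a formal negative charge. In partner B, C4 carries a methoxy group and is doubly bonded to C9. Two bonds form, C2-C9 and O7-C4, and a ring of five atoms closes through C2, S5, O7, C4 and C9. C2-S5 and C9-C4 each drop to a single bond.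

Now follow the forecaster, with those drawings alone. The forecaster reasoned that the methoxy group on C4 would load electron density onto C9. It expected C2 to be the electrophilic end of partner A and O7 to be the nucleophilic end. The forecaster concluded that C9 should attack C2 first and that O7-C4 would lag. It expected a length for each forming bond, with O7-C4 noticeably the longer of the two. The forecaster argued that a good donor-acceptor match should ease the barrier. It reasoned that the methoxy group should stabilise the charge separation at the transition state. The forecaster reasoned that both forming bonds would still be long and partner A little perturbed, and it concluded that the transition state should sit early on the path.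

Now to the calculation, one question at a time, beginning with the two forming bonds. The optimised structure has a C2-C9 distance of 2.14 Å at the transition state. The forecast of 2.15 Å for C2-C9 was 0.01 Å too long, which counts as a hit. At the oxygen end of the new ring, the structure shows an O7-C4 distance of 2.43 Å. The forecast of 2.45 Å for O7-C4 was 0.02 Å too long, which counts as a hit. For scale, the finished ring has a C2-C9 distance of 1.53 Å at the product end of the path and an O7-C4 distance of 1.41 Å.

The next question concerns the electrons shared in these bonds, and the bond orders are of Wiberg's kind, in the IAO basis and the charges are IAO charges, at B3LYP-D3(BJ)/def2-SVP. The two new contacts carry a bond order of 0.41 for C2-C9 at the transition state and a bond order of 0.20 for O7-C4. The three bonds already present in the partners carry a bond order of 1.30 for C2-S5, a bond order of 1.48 for C9-C4 and a bond order of 1.12 for S5-O7. Put on a scale from start to finish, C2-C9 stands at 41% of its change in bond order, and O7-C4 stands at 20% of its change in bond order. Along the path the bonds change in one stage, and at the transition state, C2-C9 is further along than O7-C4. The two forming bonds have made 30% of their change in bond order on average at the transition state. The blind forecast that the transition state would be early holds: this is an early transition state.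

That leaves the energies, and the level is ωB97M-V/def2-TZVP//B3LYP-D3(BJ)/def2-SVP in the gas phase and the energies are given in electronic energy, unless something else is named; a barrier is counted from the complex of the two partners. Begin with the frontier orbitals of the two partners. Partner A has the HOMO of partner A at -6.7 eV at B3LYP-D3(BJ)/def2-SVP and the LUMO of partner A at -2.0 eV at B3LYP-D3(BJ)/def2-SVP. Partner B has the HOMO of partner B at -6.1 eV at B3LYP-D3(BJ)/def2-SVP and the LUMO of partner B at 0.7 eV at B3LYP-D3(BJ)/def2-SVP. Pairing them across the two molecules, the gap from the HOMO of partner B to the LUMO of partner A at B3LYP-D3(BJ)/def2-SVP, 4.1 eV, is smaller than the gap from the HOMO of partner A to the LUMO of partner B at B3LYP-D3(BJ)/def2-SVP, 7.4 eV.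

Reaching the transition-state shape costs each partner energy, and the electronic distortion energy of partner A at B3LYP-D3(BJ)/def2-SVP in the gas phase, 12.6 kcal/mol, is larger than that of partner B, 8.1 kcal/mol. Opposite that cost stands an electronic interaction energy of -15.8 kcal/mol between the two distorted partners at the transition state at B3LYP-D3(BJ)/def2-SVP in the gas phase. The closing of the ring brings a -35.9 kcal/mol reaction energy in electronic energy between the minima at the two ends of the path at ωB97M-V/def2-TZVP//B3LYP-D3(BJ)/def2-SVP in the gas phase.

Finally, the climb you asked about. One figure for it is a barrier in electronic energy above the separated molecules at B3LYP-D3(BJ)/def2-SVP in the gas phase that comes to 4.8 kcal/mol. The answer to your question is a barrier in electronic energy above the complex of the two partners at ωB97M-V/def2-TZVP//B3LYP-D3(BJ)/def2-SVP in the gas phase that comes to 19.2 kcal/mol. The blind forecast of 16.0 kcal/mol for the barrier in electronic energy above the complex of the two partners at ωB97M-V/def2-TZVP//B3LYP-D3(BJ)/def2-SVP in the gas phase was 3.2 kcal/mol too low.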